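A: Begin with what the forecaster could see: the drawn structures, the list of bonds that change, the level and the medium. It had no length, no charge and no energy from the calculation.

B: And the structures themselves?

A: The reactant is `C[C:9]1(NN)[O:6][CH2:7][CH:5]1N`, an oxetane, a ring of four atoms: O6, C7, C5 and C9. C9 bears a methyl group and a hydrazino group, and C5 bears an amino group. The products are `C=O` and `C/C(=C\N)NN`.

B: Then C7-C5 breaks and C9-O6 breaks. C9-C5 rises to a double bond, and C7-O6 rises to a double bond.

A: Yes, and the reacting atoms are the ring atoms themselves.

B: How did the forecaster argue from there?

A: The forecaster reasoned that an even splitting of such a ring would be costly. It expected the substituents to steer the step toward an uneven, polarized route. Stretching C9-O6 should put positive character on C9, and the forecaster thought that the lone pair of the hydrazino nitrogen would steady that.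

B: And the oxygen?

A: O6 was expected to take on negative, alkoxide-like character. The forecaster pictured this oxygen pushing density toward C7 and expelling C7-C5. In the forecaster's view the amino group on C5 would give the developing negative character there only limited help, so the opening at C9-O6 should be ionic before C7-C5 gives way.

B: What would that mean for the two lengths?

A: The forecaster expected C9-O6 to be long at the saddle point, with C7-C5 expected to be stretched to a lesser degree.

B: The barrier?

A: The forecaster reasoned that donor assistance would bring the cost down. It thought that the rupture of two sigma bonds would still have to be paid for.

B: And the position of the saddle point?

A: The forecaster judged that one advanced bond and one delayed bond should average out midway.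

B: Now the calculation. Take the ring geometry, starting from the minimum.

A: The optimised reactant has C9-O6 measuring 1.47 Å at the reactant end of the path and C7-C5 measuring 1.54 Å. At the saddle point the carbon-oxygen bond comes out as C9-O6 measuring 2.31 Å at the transition state. The forecast of 2.30 Å for C9-O6 is 0.01 Å shorter than the calculated value and counts as a hit.

B: And the carbon-carbon bond?

A: There the optimised structure has C7-C5 measuring 1.65 Å. On that distance, the forecast of 1.95 Å for C7-C5 is 0.30 Å longer than the calculated value.

B: Lengths are one gauge. What do the bond orders say, and how are they defined?

A: A word on definitions: charges are IAO charges and bond orders are Wiberg bond orders in the IAO basis, at B3LYP-D3(BJ)/def2-SVP. By this gauge C9-O6 has made 83% of its change in bond order at the transition state, whereas C7-C5 has made 21% of its change in bond order.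

B: What about oxygen's charge?

A: The analysis shows O6 with a charge of -0.46 e at the reactant end of the path and O6 with a charge of -0.72 e at the transition state.

B: Where does that place the saddle point on the path?

A: The bond orders give an answer: on average the two breaking bonds stand at 52% of their change in bond order. The blind forecast that the transition state would be central holds: this is a central transition state.

B: That leaves the energies. What is the convention?

A: Here it is: what follows is electronic energy at M06-2X/def2-TZVP on geometries from B3LYP-D3(BJ)/def2-SVP in the gas phase wherever nothing else is named, with each barrier counted from the minimum at the reactant end of the path. The two ends of the path are separated by a reaction energy in electronic energy between the minima at the two ends of the path at M06-2X/def2-TZVP//B3LYP-D3(BJ)/def2-SVP in the gas phase that comes to 12.2 kcal/mol.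

B: How high is the climb?

A: On the geometry's own level one finds a barrier in electronic energy above the minimum at the reactant end of the path at B3LYP-D3(BJ)/def2-SVP in the gas phase that comes to 34.2 kcal/mol. A second functional yields a barrier in electronic energy above the minimum at the reactant end of the path at ωB97M-V/def2-TZVP//B3LYP-D3(BJ)/def2-SVP in the gas phase that comes to 36.4 kcal/mol. The reference value is a barrier in electronic energy above the minimum at the reactant end of the path at M06-2X/def2-TZVP//B3LYP-D3(BJ)/def2-SVP in the gas phase that comes to 36.8 kcal/mol.

B: And the verdict on it?

A: On the height, the blind forecast of 38.0 kcal/mol for the barrier in electronic energy above the minimum at the reactant end of the path at M06-2X/def2-TZVP//B3LYP-D3(BJ)/def2-SVP in the gas phase lies 1.2 kcal/mol over the calculated value and counts as a hit.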